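How high is the barrier of the step below, and how many different numbers can that one word stand for? The step as drawn is `CC(=O)[CH:1]=[N+:4]=[N-:6].C/[N:5]=[CH:2]/CCC#N>>CC(=O)[C@@H:1]1[N:4]=[N:6][N:5](C)[C@@H:2]1CCC#N`. In the first molecule, C1 carries one hydrogen and an acetyl group and is doubly bonded to N4; N4 bears a formal positive charge and N6, at the end of the chain, a formal negative charge. In the second molecule, C2 carries one hydrogen and a chain of two methylene groups that ends in a cyano group, while N5, doubly bonded to C2, carries a methyl group. Two bonds form, C1-C2 and N6-N5. C1-N4 drops to a single bond, and C2-N5 drops to a single bond. The product holds a five-membered ring made of C1, N4, N6, N5 and C2, with the acetyl group on C1 and the cyano-bearing chain on C2.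

The step drawn here, read from left to right, is a 1,3-dipolar cycloaddition of a diazo compound to an imine.

What is open is this: how high does the saddle point stand, how far does that figure move with the kind of energy, how far with the level of theory, and where does the step end?

To begin with the convention, barriers are counted from the separated molecules; unless something else is named they are given in electronic energy, in the gas phase, at ωB97M-V/def2-TZVP//B3LYP-D3(BJ)/def2-SVP. On that footing the step has a 24.4 kcal/mol barrier in electronic energy above the separated molecules at ωB97M-V/def2-TZVP//B3LYP-D3(BJ)/def2-SVP in the gas phase.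

Now the kinds of energy, one after the other. The first correction brings a 25.9 kcal/mol barrier in electronic energy with zero-point energy above the separated molecules at ωB97M-V/def2-TZVP//B3LYP-D3(BJ)/def2-SVP in the gas phase. The next kind brings a 25.2 kcal/mol barrier in enthalpy above the separated molecules at ωB97M-V/def2-TZVP//B3LYP-D3(BJ)/def2-SVP in the gas phase. The free energy of activation is the difference in free energy between the saddle point and the separated molecules in their chosen standard state. For this step the calculation arrives at a 39.2 kcal/mol barrier in free energy (harmonic, 1 atm) above the separated molecules at ωB97M-V/def2-TZVP//B3LYP-D3(BJ)/def2-SVP in the gas phase. The same move can be followed at the level of the geometry, where going from electronic energy to free energy (harmonic, 1 atm) at B3LYP-D3(BJ)/def2-SVP in the gas phase raises the barrier, counted from the separated molecules, by 14.8 kcal/mol. The treatment of the low modes is the next choice, and it brings a 39.8 kcal/mol barrier in free energy (low modes after Grimme, 1 atm) above the separated molecules at ωB97M-V/def2-TZVP//B3LYP-D3(BJ)/def2-SVP in the gas phase. The standard state is the remaining choice, and it brings a 37.3 kcal/mol barrier in free energy (harmonic, 1 M) above the separated molecules at ωB97M-V/def2-TZVP//B3LYP-D3(BJ)/def2-SVP in the gas phase and a 37.9 kcal/mol barrier in free energy (low modes after Grimme, 1 M) above the separated molecules at ωB97M-V/def2-TZVP//B3LYP-D3(BJ)/def2-SVP in the gas phase.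

The structures now stay as they are, and only the method for the energy is exchanged. Keeping the structures of the saddle point and of the minima on both sides as B3LYP-D3(BJ)/def2-SVP gave them, the barrier in electronic energy above the separated molecules in the gas phase is 21.3 kcal/mol at B3LYP-D3(BJ)/def2-SVP, 19.1 kcal/mol at B3LYP-D3(BJ)/6-31G(d), 26.4 kcal/mol at M06-2X/def2-TZVP, 20.3 kcal/mol at PBE0-D3(BJ)/def2-SVP and 24.4 kcal/mol at ωB97M-V/def2-TZVP. Each of these stands at its own distance from the level of the geometry. Taking them in turn, in electronic energy in the gas phase, the change from B3LYP-D3(BJ)/def2-SVP to B3LYP-D3(BJ)/6-31G(d)//B3LYP-D3(BJ)/def2-SVP lowers the barrier, counted from the separated molecules, by 2.2 kcal/mol. Next, in electronic energy in the gas phase, the change from B3LYP-D3(BJ)/def2-SVP to M06-2X/def2-TZVP//B3LYP-D3(BJ)/def2-SVP raises the barrier, counted from the separated molecules, by 5.1 kcal/mol. And in electronic energy in the gas phase, the change from B3LYP-D3(BJ)/def2-SVP to PBE0-D3(BJ)/def2-SVP//B3LYP-D3(BJ)/def2-SVP moves the barrier, counted from the separated molecules, by 1.0 kcal/mol, which counts as about the same.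

Where does the step lead? The step has a -5.6 kcal/mol reaction energy in electronic energy between the minima at the two ends of the path at B3LYP-D3(BJ)/def2-SVP in the gas phase. The path has a -9.5 kcal/mol reaction energy in electronic energy between the minima at the two ends of the path at ωB97M-V/def2-TZVP//B3LYP-D3(BJ)/def2-SVP in the gas phase.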